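What has to be known before a word is said about a molecule changing? What is bonded to what. The first structure is `CC1(OC(=O)O)CO1`, and with labels on the atoms that matter it reads `C[C:6]1([O:3][C:9](=O)[OH:1])[O:4][CH2:2]1`. It holds a ring of three atoms, two carbons and one oxygen. The ring atoms are C6, O4 and the methylene carbon C2. C6 bears a methyl group and, outside the ring, the oxygen O3. O3 is bonded to C9, and C9 bears a carbonyl oxygen and the hydroxyl oxygen O1 besides. C6 is a carbon with two singly bonded oxygens, one inside the ring and one outside it.

What does the opening step change? By the computed entry, in step 1 C9-O4 forms and C9-O3 and C6-O4 break. Set the two sides next to each other. C9 is bonded to O3 in the reactant and to O4 in the product. O4 is bonded to C6 and C2 in the reactant, and to C9 and C2 in the product. C6-O3, drawn single in the reactant, rises to a double bond in the product. At the saddle point the reacting atoms C9, O3, C6 and O4 form a ring of four atoms.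

A drawing says which bonds change; it is silent on how things stand at the saddle point. How far apart are these atoms there? The optimised structure has 2.00 Å for C9-O4 and 1.53 Å for C9-O3 and 1.99 Å for C6-O4 at the saddle point of step 1. Lengths alone leave a question: how much bond is in each contact? To make the terms clear, by bond order is meant the Wiberg bond order in the IAO basis, by charge the IAO charge, at B3LYP-D3(BJ)/def2-SVP on the data set's geometries. The saddle point shows C9-O4 with a bond order of 0.29 at the saddle point of step 1, C9-O3 with a bond order of 0.69 and C6-O4 with a bond order of 0.36. The bond that is drawn single on one side and double on the other comes in as C6-O3 with a bond order of 1.32.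

What molecule does that give? The product side is one molecule, `CC(=O)COC(=O)O`, with labels `C[C:6](=[O:3])[CH2:2][O:4][C:9](=O)[OH:1]`. The ring of three atoms has opened, and what is drawn is an open chain. C6 is now a ketone carbon with O3 as its carbonyl oxygen, the methyl group on one side and C2 on the other. C2 bears O4, O4 bears C9, and C9 has its carbonyl oxygen and its hydroxyl oxygen O1.

What is a label worth when it is carried from one entry into the next? Which of several like atoms carries a label into the next step is our convention, no finding; otherwise an atom keeps its label throughout.

What is there to change in the open chain? In the computed entry, in step 2 C2-C9 and C6-O1 form and C2-C6 and C9-O1 break. Again the two sides, next to each other. C2 has C6 as its carbon neighbour in the reactant and C9 in the products. O1, the hydroxyl oxygen, sits on C9 in the reactant and on C6 in the products. The reacting atoms C2, C9, O1 and C6 form a ring of four atoms at the saddle point. What are the distances in that ring? The geometry has 1.67 Å for C2-C9 and 1.84 Å for C6-O1 and 2.34 Å for C2-C6 and 1.55 Å for C9-O1 at the saddle point of step 2. And the bond orders that belong to those lengths? For the two forming bonds the calculation finds C2-C9 with a bond order of 0.57 and C6-O1 with a bond order of 0.39. The two breaking bonds stand beside them as C2-C6 with a bond order of 0.21 and C9-O1 with a bond order of 0.67.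

The product side is two molecules. One is `O=C1CO1`, with labels `O=[C:9]1[O:4][CH2:2]1`. It is a ring of three atoms with a carbonyl oxygen outside it. The ring atoms are C9, O4 and C2. O4 is bonded to both carbons in the reactant of this step, and the new bond C2-C9 closes the ring. The other molecule is `CC(=O)O`, with labels `C[C:6]([OH:1])=[O:3]`. Here C6 bears the methyl group, the carbonyl oxygen O3 and the hydroxyl oxygen O1.

What has changed between the first drawing and the last one? From the first structure to the last, by the labels: C9-O4, C2-C9 and C6-O1 are there at the end and were not at the start; C9-O3, C6-O4, C2-C6 and C9-O1 were there at the start and are not at the end.

The drawings are silent on heights, and those come next.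

All energies here are electronic energies, without zero-point or thermal corrections, at B3LYP-D3/TZVP in the gas phase; a barrier counts from the side before its step, each molecule optimised on its own. Bond orders and charges are ours, at B3LYP-D3(BJ)/def2-SVP on the RGD1 data set's geometries; the energies, at B3LYP-D3/TZVP, are the set's own; it tied each saddle point to its reaction by a trained classifier and reports no path followed from any of them at a DFT level. This chain is our joining of separate entries of the data set: one entry's product is the next entry's reactant, and its energies in the two entries agree within 0.05 kcal/mol. Whether a molecule would take this road is not something that the numbers say. Step by step, in kcal/mol from the starting molecule, a minus sign for below: barrier 43.0, saddle point 43.0, product -24.8; barrier 97.3, saddle point 72.5, products 15.8.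

At the open-chain molecule two directions can be set side by side: from the product of step 1 the way back is lower than the way on: 67.8 kcal/mol back over step 1's saddle point, 97.3 kcal/mol on over step 2's. On the summit of the profile: no point of this chain lies higher than the saddle point of step 2, 72.5 kcal/mol above the starting molecule. On the two barriers: step 2 has the largest barrier, 97.3 kcal/mol, which is also the largest rise to any later saddle point: judged by electronic energy, it is the slowest step of this chain. On the two molecules of the last side: the end of this chain lies 15.8 kcal/mol above the starting molecule. On how the summit's height is made up: the saddle point of step 2 lies 72.5 kcal/mol above the starting molecule: the product of step 1 lies 24.8 kcal/mol below the starting molecule, and step 2's barrier of 97.3 kcal/mol comes on top of that.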